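The path starts at its reactant end, where no bond has started to change, and the step as drawn runs `Br[C:7]#[N+:4][O-:1].C[C:2]1=[CH:6]C1>>C[C@:2]12C[C@H:6]1[O:1][N:4]=[C:7]2Br`. As drawn, from left to right, this step is a 1,3-dipolar cycloaddition of a nitrile oxide to an alkene. The nitrile oxide `[O-:1][N+:4]#[C:7]Br` is a chain of four atoms: bromine, C7, N4 and O1. C7 carries the bromine and is joined to N4 by a triple bond. N4 has the formal positive charge, and O1, bonded to N4 alone, has the formal negative charge. This molecule contains no hydrogen. The alkene `C[C:2]1=[CH:6]C1` is a cyclopropene: a three-membered ring of C2, C6 and one unlabelled methylene carbon, with the double bond between C2 and C6. C2 bears a methyl group and C6 a single hydrogen, and each of the two is also bonded to the methylene carbon.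

The drawing pairs the ends of the two molecules in one particular way. C7-C2 forms, joining the bromine-bearing carbon to the methyl-bearing carbon. O1-C6 forms, joining the oxygen to the carbon with the hydrogen. These are the two new bonds, and no bond breaks as drawn. C2-C6 drops to a single bond. C7-N4, a triple bond in the reactant, is drawn as a double bond in the product. O1-N4 is drawn as a single bond on both sides, and the formal charges on N4 and O1 are absent from the product.

The product `C[C@:2]12C[C@H:6]1[O:1][N:4]=[C:7]2Br` has two rings sharing the bond between C2 and C6: the three-membered ring of the alkene, its methylene carbon still in place, and a new ring through C2, C7, N4, O1 and C6. The substituents stay where they were: bromine on C7, methyl on C2, hydrogen on C6, and none on N4 or O1. C2 now has four carbon neighbours and no hydrogen, namely the methyl carbon, the methylene carbon, C6 and C7. C6 has the hydrogen, the methylene carbon, C2 and O1 as neighbours. The drawn product carries stereo marks at C2 and C6. At the saddle point the reacting atoms form a ring of five atoms: C7, N4, O1, C6 and C2.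

Energies are electronic, at B3LYP-D3(BJ)/def2-SVP in the gas phase, counted from the complex of the two partners; how far a bond has come means the share made of its change in Wiberg bond order between the path's two ends. 9.3 kcal/mol up to the saddle point, -69.2 kcal/mol from end to end of the path. The saddle point has C7-C2 at 2.37 Å (bond order 0.20) and O1-C6 at 2.43 Å (bond order 0.16). On the mean the two forming bonds have come 18% of their way at the saddle point; the 1,461 steps of its class computed alike show a median of 26%, eight of ten between 21% and 31%: this step lies under the lower end of that span. Of these steps the half with a reaction energy of -34.6 kcal/mol or under has its saddle points at a median of 24%, the other half at 29%: in this class the bonds have come less far at the saddle points of the more downhill steps; this step is of the more downhill half. Beside two other classes computed alike, from the most downhill on, each with its median reaction energy and the median of how far the bonds have come at its saddle points: this step's own class, 1,461 steps: -34.6 kcal/mol, 26%; 657 steps of the kind a 1,3-dipolar cycloaddition of a diazo compound to an alkene: -23.3 kcal/mol, 34%; 74 steps of the kind a loss of dinitrogen from a 2,5-disubstituted tetrazole to a nitrile imine: +20.4 kcal/mol, 68%. Within 5 points of the median of this step's class: there lie eight of ten or more of its steps, and so much a next step of the class has to allow for; less far the more downhill that next step is. For steps of this kind the more reliable ωB97M-V/def2-TZVP puts the reaction energy about 10 kcal/mol lower than B3LYP-D3(BJ)/def2-SVP does, which would make it about -79 kcal/mol for this step. At ωB97M-V/def2-TZVP the median reaction energy for this step's class would be about -45 kcal/mol in place of -34.6 kcal/mol. At ωB97M-V/def2-TZVP the median reaction energy for the 1,3-dipolar cycloaddition of a diazo compound to an alkene would be about -31 kcal/mol in place of -23.3 kcal/mol.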